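The opening thought on seeing these structures concerns the bridge of the bicycle: `O=[C:6]1[C@H:10]2[CH:9]=[C:1](C(F)(F)F)[C@@H:4]([O:3]1)[CH:8]=[C:5]2c1ccccn1>>O=[C:6]=[O:3].FC(F)(F)[c:1]1[cH:9][cH:10][c:5](-c2ccccn2)[cH:8][cH:4]1`. On the left, C6 bears the carbonyl oxygen and is joined to C10 directly and to C4 through O3. On the right, C6 and O3 are part of carbon dioxide, so C10-C6 and C4-O3 are the two bonds that break. The carbon ring of the bicycle, six atoms as drawn, is a benzene ring on the right, and it carries the trifluoromethyl group and the pyridyl group that stood on it from the start.

The step drawn here, read from left to right, is a retro-Diels-Alder loss of carbon dioxide from the bicyclic adduct of a 2-pyrone and an alkyne.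

From these structures alone the forecaster reasoned that the release of carbon dioxide and the birth of a benzene ring should give the step a very large driving force. The forecaster thought that a step of this kind should reach its transition state not very late. Both bridge bonds would still have to stretch well beyond their normal lengths in one motion, and that stretching should be what the barrier pays for. The two bonds need not part in perfect unison, the forecaster reasoned. The forecaster judged the carbon-oxygen bond at C4 to be the weaker and more polarisable of the pair. The oxygen should take up charge as that bond lengthened, and the neighbouring carbonyl group should be able to accommodate it. To the forecaster, C10-C6 was the stiffer bond and should break a little behind. The forecaster expected C4-O3 to stand somewhat longer than C10-C6 at the transition state. The forecaster concluded that the transition state should be central despite that driving force: midway between reactant and products in geometric terms.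

The calculation locates a saddle point with a single imaginary frequency of 556i cm-1. The path runs in one stage. C10-C6 makes up 43% of the stretching of the two breaking bonds in the imaginary mode, and C4-O3 makes up 57% of the stretching of the two breaking bonds in the imaginary mode.

Distances are the plain place to begin, with the carbon-carbon bond of the bridge. The optimised reactant has C10-C6 measuring 1.55 Å at the reactant end of the path. The saddle point has C10-C6 measuring 1.74 Å at the transition state. The forecast of 2.05 Å for C10-C6 was 0.31 Å too long.

The carbon-oxygen bond of the bridge comes next. Its starting point is C4-O3 measuring 1.46 Å at the reactant end of the path. The saddle point has C4-O3 measuring 1.93 Å at the transition state. The forecast of 2.15 Å for C4-O3 was 0.22 Å too long.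

Distances alone leave the bonding itself open. For that question, by bond order is meant the Wiberg bond order in the IAO basis, by charge the IAO charge, at B3LYP-D3(BJ)/def2-SVP. In the carbon ring, the bonds drawn double on the left show a C9-C1 bond order of 1.67 at the transition state and a C5-C8 bond order of 1.61. The departing fragment has an O3-C6 bond order of 1.40. Back at the bridge, the bond order of C10-C6 at the transition state, 0.66, is larger than that of C4-O3, 0.45. C10-C6 has made 27% of its change in bond order at the transition state, and C4-O3 has made 49% of its change in bond order. On average the two breaking bonds stand at 38% of their change in bond order. The blind forecast that the transition state would be central does not hold: the saddle point is early. C4-O3 is further along than C10-C6 at the transition state. The same structure has a synchronicity of 0.71 at the transition state.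

Energy is the question that remains. For the energies, the level is ωB97X-D/def2-TZVP//B3LYP-D3(BJ)/def2-SVP in the gas phase and the energies are given in electronic energy, unless something else is named; a barrier is counted from the reactant at its lowest located minimum. Across the whole arrow the calculation places a -47.1 kcal/mol reaction energy in electronic energy between the separate, relaxed molecules of the two sides at ωB97X-D/def2-TZVP//B3LYP-D3(BJ)/def2-SVP in the gas phase. Keeping the structures of the saddle point and of the minima on both sides as B3LYP-D3(BJ)/def2-SVP gave them, the barrier in electronic energy above the reactant at its lowest located minimum in the gas phase is 15.5 kcal/mol at B3LYP-D3(BJ)/def2-SVP, 13.6 kcal/mol at B3LYP-D3(BJ)/def2-TZVP, 20.5 kcal/mol at M06-2X/def2-TZVP, 21.0 kcal/mol at ωB97X-D/def2-SVP and 19.1 kcal/mol at ωB97X-D/def2-TZVP. The blind forecast of 28.0 kcal/mol for the barrier in electronic energy above the reactant at its lowest located minimum at ωB97X-D/def2-TZVP//B3LYP-D3(BJ)/def2-SVP in the gas phase was 8.9 kcal/mol too high.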